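`FC(F)(F)c1ccc([C:8]#[CH:5])cc1.C[B:1](C)[Cl:2]`

Let me read the groups. C8 carries the aryl ring, and the ring carries a trifluoromethyl group para to the alkyne. C5 carries one hydrogen. B1 carries two methyl groups and Cl2. The step as drawn: `FC(F)(F)c1ccc([C:8]#[CH:5])cc1.C[B:1](C)[Cl:2]>>C[B:1](C)/[C:8](c1ccc(C(F)(F)F)cc1)=[CH:5]\[Cl:2]`. The step drawn here, read from left to right, is a haloboration of an alkyne, boron and the halogen adding to one side over four centres. I list the drawn changes. C8-B1 forms. C5-Cl2 forms. B1-Cl2 breaks. Two bonds form and one breaks, and the atoms to watch are C8, C5, B1 and Cl2.

Now I turn to what a forecaster expected from these structures. The forecaster reasoned that the alkyne pi system would donate into the empty orbital on boron. The forecaster reasoned that the contact between boron and C8 would develop first. Positive charge should then gather at C5. Only then should the chloride swing over to C5. The forecaster expected B1-Cl2 to lengthen late and C5-Cl2 to form late. It reasoned that the path would run in two recognisable stages through one saddle point. The two methyl groups on boron should blunt its Lewis acidity. The trifluoromethyl group should lower the nucleophilicity of the alkyne. The forecaster reasoned that both effects would push the barrier up. The saddle point should sit roughly midway because the boron-carbon bond would form ahead of the chlorine transfer.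

I walk the path from the reactant end. Unless something else is named, an energy here is an electronic energy at B3LYP-D3(BJ)/def2-SVP in the gas phase, and a barrier is counted from the complex of the two partners. By bond order is meant the Wiberg bond order in the IAO basis, by charge the IAO charge. I watch B1 and its neighbours C8 and Cl2. 2% into the stretch of the path in which the bonds change, the electronic energy at B3LYP-D3(BJ)/def2-SVP in the gas phase stands at 9.6 kcal/mol above the complex of the two partners; C8-B1 is 2.50 Å long (bond order 0.08), C5-Cl2 is 2.82 Å long (0.01), B1-Cl2 is 1.82 Å long (1.07).

Where does the transition state lie? The transition state comes at 37% of the stretch of the path in which the bonds change. As for the position, the blind forecast that the transition state would be central holds: judged by how far the bond changes have come at the transition state, 43% on average (under 40% early, over 60% late), the transition state is central; the per cent of the stretch says where it lies on the way, which is another measure.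

How high is that saddle point? The climb comes out as a barrier of 25.9 kcal/mol in electronic energy above the complex of the two partners at ωB97M-V/def2-TZVP//B3LYP-D3(BJ)/def2-SVP in the gas phase. Beside it stands a barrier of 25.1 kcal/mol in electronic energy above the complex of the two partners at B3LYP-D3(BJ)/def2-SVP in the gas phase. The blind forecast of 24.0 kcal/mol for the barrier in electronic energy above the complex of the two partners at B3LYP-D3(BJ)/def2-SVP in the gas phase was 1.1 kcal/mol too low, which counts as a hit.

Do the bonds change together or one after the other? Along the path C5-Cl2 and B1-Cl2 change together. At the transition state I set C8-B1 beside C5-Cl2. At the transition state, C5-Cl2 is less advanced than C8-B1. Now each bond on its own. C8-B1 reaches half of its change at 33% of the stretch of the path in which the bonds change. C5-Cl2 reaches half of its change at 45% of that stretch. B1-Cl2 reaches half of its change at 46% of that stretch. The sequence at boron: the blind forecast that C8-B1 would change before B1-Cl2 along the path has the numbers leaning in its favour: they put C8-B1 ahead, though not by enough on every measure for a firm call. The forecast that the path would run in two stages does not hold: along the path the bonds change in one stage.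

I turn to Cl2 on C5 and to B1. 100% into the stretch of the path in which the bonds change, the electronic energy at B3LYP-D3(BJ)/def2-SVP in the gas phase stands at 1.2 kcal/mol below the complex of the two partners; C8-B1 is 1.59 Å long (bond order 0.91), C5-Cl2 is 1.78 Å long (0.99), B1-Cl2 is 2.73 Å long (0.11). At 100% of that stretch the path is not yet at its end: the energy there lies 5.6 kcal/mol above the minimum at the product end of the path. The calculation gives a reaction energy of -6.8 kcal/mol in electronic energy between the minima at the two ends of the path at B3LYP-D3(BJ)/def2-SVP in the gas phase.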